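`C/[N:4]=[N+:9](\C)[N-:1]C(=O)C(F)(F)F.c1cc([C:3]#[CH:7])co1`

Two bonds have to be made in this case, N4-C3 and N1-C7, and the step is drawn as `C/[N:4]=[N+:9](\C)[N-:1]C(=O)C(F)(F)F.c1cc([C:3]#[CH:7])co1>>C[N:4]1[N:9](C)[N:1](C(=O)C(F)(F)F)[CH:7]=[C:3]1c1ccoc1`. The step drawn here, read from left to right, is a 1,3-dipolar cycloaddition of an azimine to an alkyne.

Read from the left, `C/[N:4]=[N+:9](\C)[N-:1]C(=O)C(F)(F)F` is an open chain of three nitrogen atoms, N4, N9 and N1. N4 and N9 each carry a methyl group; N9 bears the formal positive charge, and N1, which holds the trifluoroacetyl group, bears the formal negative charge. The alkyne `c1cc([C:3]#[CH:7])co1` holds the triple bond C3-C7, with the furan ring on C3 and a hydrogen on C7. The new bonds join the ends of the nitrogen chain to the alkyne carbons: N4 to C3, the carbon with the furan ring, and N1 to C7, the carbon with the hydrogen. In the drawn product `C[N:4]1[N:9](C)[N:1](C(=O)C(F)(F)F)[CH:7]=[C:3]1c1ccoc1` the atoms N4, N9, N1, C7 and C3 stand in one ring, and the formal charges are gone. N9 stands between N4 and N1 and keeps its methyl group in the ring. N4-N9 drops to a single bond. C3-C7, drawn as a triple bond in the alkyne, is drawn as a double bond in the ring.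

Energies and bond orders come in from here on, with these conventions. Unless something else is named, an energy here is an electronic energy at B3LYP-D3(BJ)/def2-SVP in the gas phase, and a barrier is counted from the complex of the two partners. By bond order is meant the Wiberg bond order in the IAO basis.

On the path the atoms to look at are N4 and C3, and N1 and C7, the two pairs that the new bonds join: 1% into the stretch of the path in which the bonds change, the electronic energy at B3LYP-D3(BJ)/def2-SVP in the gas phase stands at 7.1 kcal/mol above the complex of the two partners; N4-C3 is 2.65 Å long (bond order 0.06), N1-C7 is 2.51 Å long (0.07).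

Where does the transition state lie? The transition state comes at 39% of the stretch of the path in which the bonds change. How high is it? The climb comes out as a 14.7 kcal/mol barrier in electronic energy above the complex of the two partners at B3LYP-D3(BJ)/def2-SVP in the gas phase. The same structure carries an 18.4 kcal/mol barrier in electronic energy above the complex of the two partners at ωB97M-V/def2-TZVP//B3LYP-D3(BJ)/def2-SVP in the gas phase. How far have the bond changes come at this point? Judged by how far the bond changes have come, the transition state is early. The path has a single stage.

The same pairs of atoms, N4 with C3 and N1 with C7, are the ones to read at the next point: 96% into the stretch of the path in which the bonds change, the electronic energy at B3LYP-D3(BJ)/def2-SVP in the gas phase stands at 29.6 kcal/mol below the complex of the two partners; N4-C3 is 1.51 Å long (bond order 1.01), N1-C7 is 1.49 Å long (0.95). At 96% of that stretch the path is not yet at its end: the energy there lies 19.8 kcal/mol above the minimum at the product end of the path. The calculation gives a reaction energy of -49.4 kcal/mol in electronic energy between the minima at the two ends of the path at B3LYP-D3(BJ)/def2-SVP in the gas phase.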